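How do these two molecules end up joined in a ring, and what does the path between them look like?

Let us take it patiently and begin with the drawing: `CCC(=O)[N-:4][N+:8](C)=[CH2:7].OC[C:9]#[CH:5]>>CCC(=O)[N:4]1[N:8](C)[CH2:7][C:9](CO)=[CH:5]1`. In the first molecule, N4 carries the negative formal charge and bears a propanoyl group through its carbonyl carbon. N4 is bonded to N8, which carries the positive formal charge and a methyl group. N8 is doubly bonded to C7, a methylene end. In the second molecule, C9 and C5 are the two carbons of the triple bond: C5 bears a hydrogen and C9 bears the hydroxymethyl group.

Now compare the two sides of the arrow. Two bonds form: C7-C9 and N4-C5. The chain of N4, N8 and C7 supplies two ends for them, and C9 and C5 supply the other two atoms. C7-N8 is double on the left and single on the right. C9-C5 is triple on the left and double on the right. Both formal charges are gone on the right, and N8 keeps its methyl group. The molecule on the right of the arrow holds a five-membered ring.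

As drawn, from left to right, this step is a 1,3-dipolar cycloaddition of an azomethine imine to an alkyne.

Before we walk along the path, here is the convention for all that comes next: the setting, unless another is named: electronic energy, B3LYP-D3(BJ)/def2-SVP, the gas phase, with a barrier measured from the complex of the two partners. Charges are IAO charges and bond orders are Wiberg bond orders in the IAO basis. The path runs in one stage.

Where does the transition state lie? 34% of the stretch of the path in which the bonds change lies before the transition state. Keep your eye on C7 with C9 and on N4 with C5 at that place: 34% of the way along the stretch of the path in which the bonds change, the electronic energy at B3LYP-D3(BJ)/def2-SVP in the gas phase lies 10.9 kcal/mol above the complex of the two partners; C7-C9 measures 2.30 Å (bond order 0.27), N4-C5 measures 2.26 Å (0.26).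

How high is the barrier? The climb comes out as a barrier that comes to 10.9 kcal/mol above the complex of the two partners, in electronic energy at B3LYP-D3(BJ)/def2-SVP in the gas phase. Beside it stands a barrier that comes to 14.1 kcal/mol above the complex of the two partners, in electronic energy at ωB97M-V/def2-TZVP//B3LYP-D3(BJ)/def2-SVP in the gas phase.

How far have the bond changes come at the transition state? Judged by how far the bond changes have come at the transition state, 24% on average (under 40% early, over 60% late), the transition state is early; the per cent of the stretch says where it lies on the way, which is another measure.

Go on along the path and watch the same atoms, C7 with C9 and N4 with C5. 97% of the way along the stretch of the path in which the bonds change, the electronic energy at B3LYP-D3(BJ)/def2-SVP in the gas phase lies 39.5 kcal/mol below the complex of the two partners; C7-C9 measures 1.54 Å (bond order 0.97), N4-C5 measures 1.52 Å (1.00). The path goes on beyond the point at 97% of that stretch: the energy there is still 20.4 kcal/mol above the minimum at the product end of the path. For the step as a whole, the calculation gives a reaction energy of -59.9 kcal/mol between the minima at the two ends of the path, in electronic energy at B3LYP-D3(BJ)/def2-SVP in the gas phase.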